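The fluoro member: `O=[C:5]=[CH:1]F.FC(F)C[CH:2]=[O:8]>>O=[C:5]1[C@@H:1](F)[C@@H:2](CC(F)F)[O:8]1`. The bromo member: `O=[C:5]=[CH:1]Br.FC(F)C[CH:2]=[O:8]>>O=[C:5]1[C@H:1](Br)[C@H:2](CC(F)F)[O:8]1`. Each of the two reactions drawn here, read from left to right, is a [2+2] cycloaddition of a ketene with a carbonyl compound to a beta-lactone.

Both reactions share the aldehyde `FC(F)C[CH:2]=[O:8]` as the carbonyl partner. Its carbonyl carbon C2 carries the double bond to O8, one hydrogen and a methylene group, and that methylene group is joined to a difluoromethyl carbon. The other partner is a ketene in each case: the central carbon C5 is doubly bonded to its oxygen and to C1, and C1 carries one hydrogen and a halogen. In the fluoro member this partner is fluoroketene, `O=[C:5]=[CH:1]F`; in the bromo member it is bromoketene, `O=[C:5]=[CH:1]Br`. The reacting atoms are C1, C2, C5 and O8 in both members. C1-C2 forms and C5-O8 forms. C1-C5 drops to a single bond, and C2-O8 drops to a single bond. The one group that is changed is the halogen, fluorine in the fluoro member and bromine in the bromo member; it stands directly on C1, an atom that gains a bond. The products are four-membered rings of C1, C2, O8 and C5, `O=[C:5]1[O:8][C@H:2](CC(F)F)[C@@H:1]1F` for the fluoro member and `O=[C:5]1[O:8][C@@H:2](CC(F)F)[C@H:1]1Br` for the bromo member. The oxygen on C5 stays outside the ring as a carbonyl oxygen, and the side chain stands on C2.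

The level and the medium stay the same throughout: B3LYP-D3(BJ)/def2-SVP, in the gas phase; either member's barrier starts from the separated molecules; gaps of 1.0 kcal/mol or less are left uncalled; both kinds of energy are computed on one set of geometries, optimised at B3LYP-D3(BJ)/def2-SVP, with the harmonic frequencies from there; zero-point-corrected means that the zero-point energy of the harmonic vibrations is added to the electronic energy. In electronic energy, the fluoro member has a barrier of 8.1 kcal/mol and the bromo member one of 14.2 kcal/mol; the gap is 6.1 kcal/mol, and the lower barrier is the fluoro member's. The fluoro member's barrier stands at 9.8 kcal/mol and the bromo member's at 15.8 kcal/mol in the zero-point-corrected energy; between the two lies a gap of 6.0 kcal/mol, the fluoro member being the lower. The fluoro member's barrier moves by +1.7 kcal/mol from electronic energy to the zero-point-corrected energy, the bromo member's by +1.6 kcal/mol; the gap between the two, counted as the bromo member's barrier less the fluoro member's, changes from +6.1 kcal/mol to +6.0 kcal/mol, by 0.1 kcal/mol. With 461 pairs of 357 reactions of this class counted, barriers move by 1.6 kcal/mol in the median, gaps by 0.1 kcal/mol, each taken without its sign; in eight of ten pairs the gap moves by 0.3 kcal/mol at most; where the gap is called in electronic energy, in 338 pairs, the order holds in the zero-point-corrected energy in 333, turns in none and is too close to call in 5; this pair is one of those counted. Turning to a further pair of the class, the gap in electronic energy carries over to the zero-point-corrected energy as it is, within 0.3 kcal/mol in eight cases of ten; the barriers themselves move at least twice as far: 1.6 kcal/mol in the median against 0.1 kcal/mol; these numbers are on the change of the kind of energy alone, not on how true the harmonic treatment is. The gap of this pair moves by 0.1 kcal/mol, which lies within the 0.3 kcal/mol that covers eight cases of ten; the fluoro member has the lower barrier in electronic energy and in the zero-point-corrected energy alike: the order holds.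

How often such an estimate holds was counted on some computed cases of the class; for further cases it may hold less often.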